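`FC(F)(F)[N+:9](=[O:8])[O-:2].COC(=O)[CH:1]=[CH2:7]`

Note to self on this one. The ring where the bonds change has five atoms at the saddle point: O2, N9 and O8 from the nitro group of `[O:8]=[N+:9]([O-:2])C(F)(F)F`, with C1 and C7 from the carbon-carbon double bond of `[CH2:7]=[CH:1]C(=O)OC`. N9 carries the trifluoromethyl group, C1 carries the ester group, and C7 is the methylene end. O8-C7 forms. O2-C1 forms. C7-C1 drops to a single bond, and O8-N9 drops to a single bond. The formal charges on N9 and O2 are gone in the drawn product. That product, `COC(=O)[C@@H:1]1[CH2:7][O:8][N:9](C(F)(F)F)[O:2]1`, is a five-membered ring: C1, O2, N9, O8, C7 and back to C1. The transition state is endo, with the ester carbonyl group s-cis to the reacting carbon-carbon double bond.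

The saddle point and the minima on both sides were optimised at B3LYP-D3(BJ)/def2-SVP in the gas phase. Every other level in these notes is a single point on those geometries, with the atoms left exactly where the optimisation put them. Three things are open. How high is the barrier at each level? What does the reaction energy come to at each? And how far does each single point stand from the geometry's own level?

Convention for these notes: the level is B3LYP-D3(BJ)/def2-SVP in the gas phase and the energies are given in electronic energy, unless something else is named; a barrier is counted from the separated molecules.

Start with the geometry's own level, where the calculation gives a 16.4 kcal/mol barrier in electronic energy above the separated molecules at B3LYP-D3(BJ)/def2-SVP in the gas phase. The round of single points opens with a 20.1 kcal/mol barrier in electronic energy above the separated molecules at B3LYP/6-31G(d)//B3LYP-D3(BJ)/def2-SVP in the gas phase. Next stands a 19.5 kcal/mol barrier in electronic energy above the separated molecules at M06-2X/6-311+G(d,p)//B3LYP-D3(BJ)/def2-SVP in the gas phase. Then comes a 20.2 kcal/mol barrier in electronic energy above the separated molecules at PBE0-D3(BJ)/def2-TZVP//B3LYP-D3(BJ)/def2-SVP in the gas phase. The round closes with a 25.6 kcal/mol barrier in electronic energy above the separated molecules at ωB97X-D/def2-TZVP//B3LYP-D3(BJ)/def2-SVP in the gas phase.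

Now the reaction energies, in the same order of levels. Here the two reactants stand on one side and the ring product on the other. The geometry's own level has a reaction energy of -13.1 kcal/mol in electronic energy between the separate, relaxed molecules of the two sides at B3LYP-D3(BJ)/def2-SVP in the gas phase. The round of single points opens with a reaction energy of -10.8 kcal/mol in electronic energy between the separate, relaxed molecules of the two sides at B3LYP/6-31G(d)//B3LYP-D3(BJ)/def2-SVP in the gas phase. Next stands a reaction energy of -22.8 kcal/mol in electronic energy between the separate, relaxed molecules of the two sides at M06-2X/6-311+G(d,p)//B3LYP-D3(BJ)/def2-SVP in the gas phase. Then comes a reaction energy of -14.0 kcal/mol in electronic energy between the separate, relaxed molecules of the two sides at PBE0-D3(BJ)/def2-TZVP//B3LYP-D3(BJ)/def2-SVP in the gas phase. The round closes with a reaction energy of -12.0 kcal/mol in electronic energy between the separate, relaxed molecules of the two sides at ωB97X-D/def2-TZVP//B3LYP-D3(BJ)/def2-SVP in the gas phase.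

Last, the shifts of the barrier against the geometry's own level. Each one concerns the same saddle point and the same two reactants, and the order of levels stays as it was. In electronic energy in the gas phase, the change from B3LYP-D3(BJ)/def2-SVP to B3LYP/6-31G(d)//B3LYP-D3(BJ)/def2-SVP raises the barrier, counted from the separated molecules, by 3.7 kcal/mol. Next, in electronic energy in the gas phase, the change from B3LYP-D3(BJ)/def2-SVP to M06-2X/6-311+G(d,p)//B3LYP-D3(BJ)/def2-SVP raises the barrier, counted from the separated molecules, by 3.1 kcal/mol. Then, in electronic energy in the gas phase, the change from B3LYP-D3(BJ)/def2-SVP to PBE0-D3(BJ)/def2-TZVP//B3LYP-D3(BJ)/def2-SVP raises the barrier, counted from the separated molecules, by 3.9 kcal/mol. And to close the round, in electronic energy in the gas phase, the change from B3LYP-D3(BJ)/def2-SVP to ωB97X-D/def2-TZVP//B3LYP-D3(BJ)/def2-SVP raises the barrier, counted from the separated molecules, by 9.2 kcal/mol.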